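`C[c:3]1[n:7][n:9](-c2cccc(C3OCCO3)c2)[c:4](=O)[o:1]1`

A methyl group on C3, an aryl group on N9 and a carbonyl oxygen on C4 are what the structures show beside the reacting atoms in `C[c:3]1[n:7][n:9](-c2cccc(C3OCCO3)c2)[c:4](=O)[o:1]1>>C[C:3]#[N+:7][N-:9]c1cccc(C2OCCO2)c1.O=[C:4]=[O:1]`. The step drawn here, read from left to right, is a loss of carbon dioxide from a 1,3,4-oxadiazol-2(3H)-one to a nitrile imine. The reactant is built on a heterocycle of five ring atoms: C3 is bonded to N7, N7 to N9, N9 to C4, C4 to O1 and O1 back to C3. The aryl group is a benzene ring whose other substituent, meta to N9, is a dioxolane ring joined through its acetal carbon, the carbon that bears both oxygens of that ring. Two bonds break, C3-O1 and N9-C4, and the heterocycle is cut into two molecules. One of them is carbon dioxide, made up of C4, O1 and the former carbonyl oxygen; C4-O1 rises to a double bond, and C4 is bonded to these two oxygens alone. The other molecule is an open chain that runs from the methyl carbon through C3, N7 and N9 to the aryl group. In it, C3-N7 is a triple bond. N7 bears a formal positive charge and N9 a formal negative charge, on neighbouring atoms, and the chain molecule is neutral overall. C3 has two bonded partners, the methyl carbon and N7; N9 also has two, N7 and the aryl carbon. A barrier is counted from the reactant at its lowest located minimum; one level serves throughout, B3LYP-D3(BJ)/def2-SVP, and the energies are electronic; no structure was relaxed in a solvent model: each such model acts on the gas-phase geometries as they are. This step's barrier is 49.4 kcal/mol in a conductor-like polarizable continuum model of acetonitrile and 49.8 kcal/mol in the SMD (solvation model based on density) continuum model of acetonitrile; that makes a shift of +0.4 kcal/mol. Taking the 111 counted steps of the class together, this change of model moves the barrier by +0.5 kcal/mol in the median; +0.2 kcal/mol to +0.8 kcal/mol covers eight of ten steps; this step, itself counted, lies within that span. As for a further step of this class, the estimate of the barrier in the SMD model of acetonitrile is the value in the conductor-like model of acetonitrile plus 0.5 kcal/mol, the margin being 0.3 kcal/mol (so far does the span reach from its median); the margin speaks of the shift alone and leaves open whether either model is right; more than half of the median shift is margin here (0.3 kcal/mol of 0.5 kcal/mol): the direction carries to a further step, the size much less so. Carried out on this step, the rule gives 49.4 kcal/mol plus 0.5 kcal/mol, that is 49.9 kcal/mol; the barrier computed in the SMD model of acetonitrile is 49.8 kcal/mol, and that leaves 0.1 kcal/mol, inside the margin; had nothing been added, 0.4 kcal/mol would lie between the two.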